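The bonds that have to be made and broken carry their atom labels in the drawn reaction, `C[C:2](=O)[CH:4](N)[C:6](N)=[O:1]>>C[C:2](=O)[O:1]/[C:6](N)=[CH:4]/N`. In this step a carbon-oxygen bond forms, a carbon-carbon bond breaks, a carbon-carbon single bond becomes a double bond and a carbon-oxygen double bond becomes a single bond; the steps of its class, steps that start from one molecule, taken from two public data sets and computed anew, all share this pattern of bonds between the same elements. Membership goes by the changing bonds and by which of them share an atom, not by what else the molecule bears; the largest member has 10 non-hydrogen atoms. C2-O1 is the bond to make and C4-C2 the bond to break. The reactant is an open chain of four carbons: a methyl group, then the ketone carbon C2, then C4, then the amide carbon C6. C2 bears the methyl group and a doubly bonded oxygen: this is an acetyl group, attached to C4. C4 bears, besides that acetyl group, an amino group and one hydrogen, and it links to C6. C6 bears a second amino group and O1, the amide oxygen, joined by a double bond. O1 and C2 stand three bonds from each other in the reactant, by way of C6 and C4. C4-C6 rises to a double bond and C6-O1 drops to a single bond in the same step. At the saddle point C2, C4, C6 and O1 form a ring of four atoms. The product is an enol ester: the acetyl group now stands on O1, C6 bears O1 and its amino group, and C4 bears its amino group and its hydrogen across the new double bond. In this class one molecule passes through the saddle point; level, geometries and harmonic frequencies: B3LYP-D3(BJ)/def2-SVP, gas phase; both barriers count from the minimum at the reactant end of the path. To the electronic barrier is added the change in zero-point energy, the energy that a molecule's vibrations keep even at absolute zero. For this step the calculation gives 55.7 kcal/mol in electronic energy and 53.7 kcal/mol with zero-point energy: its correction is -2.0 kcal/mol. 244 steps of the class are counted: their median correction is -2.4 kcal/mol, and four of five run from -3.3 kcal/mol to -1.3 kcal/mol; this step's correction lies inside that range. Taking 2.4 kcal/mol off the electronic barrier of each of these steps gave the one with zero-point energy to within 1.1 kcal/mol in at least four cases in five: the margin to keep. Applied here the rule yields 53.3 kcal/mol, the calculation 53.7 kcal/mol; that leaves 0.4 kcal/mol, which is inside the margin.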